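I start with the drawing: `CN(C)/[CH:8]=[CH:6]/[CH:9]=[CH2:4].CC(=O)[C:5]#[CH:3]>>CC(=O)[C:5]1=[CH:3][C@@H:8](N(C)C)[CH:6]=[CH:9][CH2:4]1`. The dimethylamino group sits on C8, at one end of the chain C8, C6, C9, C4. C4 is a bare methylene end. The acetyl group sits on C5, and C3 carries one hydrogen. Two bonds form, C4-C5 and C8-C3. C9-C6 rises to a double bond. C4-C9 and C6-C8 each drop to a single bond. The triple bond C5-C3 becomes a double bond. The product holds a ring of six atoms.

As drawn, from left to right, this step is a Diels-Alder reaction with an alkyne as the dienophile. Turning an acyl group about its bond to the alkyne carbon can give more than one saddle point, and only one of them is given here, so its barrier is not shown to be the lowest; in a check of twelve reactions of ester and ketone alkynes (b3lyp-d3bj with def2-svp, three starts each, one group turned) two or three were found, the next about as high as the lowest on ten.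

Now the open questions. How high is this saddle point? Does one saddle point give one barrier, or several? How far does each change in the kind of energy move the number? How far does a change of level move it?

I need a starting point: here the level is ωB97M-V/def2-TZVP//B3LYP-D3(BJ)/def2-SVP in the gas phase, energies are told in electronic energy and a barrier is measured from the separated molecules, save where something else is named. On that footing the calculation gives a barrier of 18.3 kcal/mol at ωB97M-V/def2-TZVP//B3LYP-D3(BJ)/def2-SVP in the gas phase, in electronic energy, above the separated molecules.

I go through the kinds of energy one at a time. Zero-point energy comes in next, and the saddle point now has a barrier of 19.4 kcal/mol at ωB97M-V/def2-TZVP//B3LYP-D3(BJ)/def2-SVP in the gas phase, in electronic energy with zero-point energy, above the separated molecules. Enthalpy is the next kind, with a barrier of 18.8 kcal/mol at ωB97M-V/def2-TZVP//B3LYP-D3(BJ)/def2-SVP in the gas phase, in enthalpy, above the separated molecules. Then I take free energy, which brings a barrier of 32.2 kcal/mol at ωB97M-V/def2-TZVP//B3LYP-D3(BJ)/def2-SVP in the gas phase, in free energy (harmonic, 1 atm), above the separated molecules.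

Low modes after Grimme means that each vibration's entropy lies between that of a harmonic oscillator and that of a free rotor, the softer the vibration the closer to the rotor, while zero-point energy and enthalpy stay harmonic. With that treatment I write down a barrier of 33.0 kcal/mol at ωB97M-V/def2-TZVP//B3LYP-D3(BJ)/def2-SVP in the gas phase, in free energy (low modes after Grimme, 1 atm), above the separated molecules.

Now I change the standard state. The harmonic treatment gives a barrier of 30.3 kcal/mol at ωB97M-V/def2-TZVP//B3LYP-D3(BJ)/def2-SVP in the gas phase, in free energy (harmonic, 1 M), above the separated molecules. The treatment of low modes gives a barrier of 31.1 kcal/mol at ωB97M-V/def2-TZVP//B3LYP-D3(BJ)/def2-SVP in the gas phase, in free energy (low modes after Grimme, 1 M), above the separated molecules.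

Next I hold the structures still and change the level. Keeping the structures of the saddle point and of the minima on both sides as B3LYP-D3(BJ)/def2-SVP gave them, the barrier in electronic energy above the separated molecules in the gas phase is 12.8 kcal/mol at B3LYP-D3(BJ)/def2-SVP, 10.8 kcal/mol at PBE0-D3(BJ)/def2-SVP, 12.7 kcal/mol at PBE0-D3(BJ)/def2-TZVP and 18.3 kcal/mol at ωB97M-V/def2-TZVP. I take the shifts one at a time. Going from B3LYP-D3(BJ)/def2-SVP to PBE0-D3(BJ)/def2-SVP//B3LYP-D3(BJ)/def2-SVP, in electronic energy in the gas phase, lowers the barrier, counted from the separated molecules, by 2.0 kcal/mol. Then the second one: going from B3LYP-D3(BJ)/def2-SVP to PBE0-D3(BJ)/def2-TZVP//B3LYP-D3(BJ)/def2-SVP, in electronic energy in the gas phase, moves the barrier, counted from the separated molecules, by 0.1 kcal/mol: the two values count as about the same.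

Where does the step lead? I record a reaction energy of -54.0 kcal/mol at B3LYP-D3(BJ)/def2-SVP in the gas phase, in electronic energy, between the minima at the two ends of the path. I also record a reaction energy of -55.7 kcal/mol at ωB97M-V/def2-TZVP//B3LYP-D3(BJ)/def2-SVP in the gas phase, in electronic energy, between the minima at the two ends of the path.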